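Read off `C[C:5](=O)[OH:9].C=[CH:8]C>>C=[C:8](C)[C:5](C)=O.[OH2:9]`: C5 is the carboxyl carbon of acetic acid, with a methyl group and a carbonyl oxygen beside the hydroxyl oxygen O9, and C8 is the middle alkene carbon of propene, with a methyl group, a methylene end on its double bond and the vinylic hydrogen H8. This step is classed by the bonds that change in it: a carbon-carbon bond forms, a hydrogen-oxygen bond forms, a carbon-hydrogen bond breaks and a carbon-oxygen bond breaks; the other members are steps that start from two molecules, taken from a public data set and computed anew, that share this pattern. In the steps of one class the same bonds change and the same ones share an atom; the members have at most 10 non-hydrogen atoms. The partners swap groups at these two carbons. C5-O9 breaks, which takes the hydroxyl group off the carboxyl carbon, and C8-H8 breaks, which takes the vinylic hydrogen off propene. The new pairs are crosswise: C5-C8 forms between the carboxyl carbon and the alkene carbon, and O9-H8 forms between the hydroxyl oxygen and the hydrogen from propene. At the saddle point the reacting atoms C5, C8, H8 and O9 form a ring of four atoms. New in the ketone `C=[C:8](C)[C:5](C)=O` is the C5-C8 bond: C5 now bears the methyl group, the carbonyl oxygen and C8, and C8 bears the methylene end, its methyl group and C5. The other product is water, with the former H8 now on O9. Gas phase, electronic energies, barriers from the separated molecules; the geometries come from B3LYP-D3(BJ)/def2-SVP. Between B3LYP-D3(BJ)/def2-SVP and ωB97M-V/def2-TZVP this step's barrier moves by +5.5 kcal/mol: from 68.6 kcal/mol to 74.1 kcal/mol. For that change the class's median is +6.3 kcal/mol over 72 steps computed alike; eight of ten lie between +4.5 kcal/mol and +8.4 kcal/mol; this step lies inside that span. Take the barrier at B3LYP-D3(BJ)/def2-SVP of a next step computed alike and add the median of its class; the barrier at ωB97M-V/def2-TZVP should lie within 2.1 kcal/mol of that: of the steps counted, eight of ten or more bear that out. This step itself: 68.6 kcal/mol at B3LYP-D3(BJ)/def2-SVP against 74.1 kcal/mol at ωB97M-V/def2-TZVP, 5.5 kcal/mol apart; with the median added 74.9 kcal/mol, 0.8 kcal/mol apart: within the allowance. This step is one of the 72 steps counted.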